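Which bonds have to be made and broken in `CC(=O)[CH:5]=[N+:3]=[N-:6].C1[CH:1]=[CH:7]1>>CC(=O)[C@@H:5]1[N:3]=[N:6][C@@H:7]2C[C@H:1]12`? C5-C1 and N6-C7 are the two bonds that form. C5-N3 drops to a single bond, and C1-C7 drops to a single bond. N3-N6 is drawn as a double bond on both sides of the arrow, and no bond breaks as drawn.

The step drawn here, read from left to right, is a 1,3-dipolar cycloaddition of a diazo compound to an alkene.

What does the diazo compound bring? In `CC(=O)[CH:5]=[N+:3]=[N-:6]`, C5 carries one hydrogen and an acetyl group, and a double bond joins it to N3. N3 is the central nitrogen and bears a formal positive charge. N6 is the terminal nitrogen, bears a formal negative charge and is bonded to N3 alone.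

What does the alkene bring? In `C1[CH:1]=[CH:7]1`, C1 and C7 are joined by the double bond of a three-membered ring, and a methylene carbon closes that ring. C1 and C7 each carry one hydrogen and no substituent.

Which atoms pair up? C5 pairs with C1, and N6 pairs with C7. At the saddle point the reacting atoms form a ring of five atoms, and the acetyl carbonyl group there is s-cis to C5-N3.

What is new in the product? `CC(=O)[C@@H:5]1[N:3]=[N:6][C@@H:7]2C[C@H:1]12` holds a new five-membered ring of C5, N3, N6, C7 and C1, and this ring shares C1-C7 with the three-membered ring. C5 now bears the acetyl group, one hydrogen and single bonds to N3 and C1. N3 and N6 carry no formal charge, and the configuration is drawn at C5, C7 and C1.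

Both barriers are electronic energies in the gas phase, counted from the separated molecules, on geometries from B3LYP-D3(BJ)/def2-SVP. Between B3LYP/def2-SVP and B3LYP-D3(BJ)/def2-SVP this step's barrier moves by -6.9 kcal/mol: from 15.8 kcal/mol to 8.9 kcal/mol. For that change the class's median is -8.4 kcal/mol over 633 steps computed alike; eight of ten lie between -10.2 kcal/mol and -6.8 kcal/mol; this step lies inside that span. A next step of this class computed alike: its barrier at B3LYP/def2-SVP plus the class's median, give or take 1.8 kcal/mol, is what to expect at B3LYP-D3(BJ)/def2-SVP: it held in eight of ten or more of these steps. Held against this step: the sum, 7.4 kcal/mol, lies 1.5 kcal/mol from the barrier at B3LYP-D3(BJ)/def2-SVP, 8.9 kcal/mol: inside the allowance.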